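`C[Si:9](C)(C)[C:6](c1cccc(C#N)c1)=[O:3]>>C[Si:9](C)(C)[O:3][C:6]c1cccc(C#N)c1`

`C[Si:9](C)(C)[C:6](CC#N)=[O:3]>>C[Si:9](C)(C)[O:3][C:6]CC#N`

As drawn, from left to right, either reaction is a 1,2-shift of silicon from carbon to oxygen in an acylsilane.

The same in both reactions is the reacting core: a trimethylsilyl group, with Si9 carrying three methyl groups, is bonded to the carbonyl carbon C6, and C6 is double-bonded to O3. Each starting molecule is an acylsilane, and the atoms Si9, C6 and O3 carry the same labels in the 3-cyanophenyl member and the cyanomethyl member. The bond changes are also shared: Si9-O3 forms and Si9-C6 breaks. C6-O3 drops to a single bond. The one group that is changed stands directly on C6, an atom that loses a bond. In the 3-cyanophenyl member it is a benzene ring, joined to C6 through one ring carbon, with a cyano group meta to that carbon. In the cyanomethyl member it is a methylene carbon joined to C6, and that carbon holds the cyano group. This group stays bonded to C6 from start to end of both reactions. Each product is a siloxycarbene: O3 links Si9 to C6, and C6 is a carbene carbon with two bonds, one to O3 and one to the changed group.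

The geometries come from B3LYP-D3(BJ)/def2-SVP for both levels; the zero of both barriers is the reactant at its lowest located minimum; electronic energy and the gas phase apply to every barrier here; no lower barrier is named where the two lie within 1.0 kcal/mol.

The 3-cyanophenyl member's barrier stands at 36.2 kcal/mol and the cyanomethyl member's at 39.9 kcal/mol at B3LYP-D3(BJ)/def2-SVP: the 3-cyanophenyl member has the lower barrier, by 3.7 kcal/mol.

At ωB97M-V/def2-TZVP the barrier is 29.5 kcal/mol for the 3-cyanophenyl member and 33.0 kcal/mol for the cyanomethyl member, a gap of 3.5 kcal/mol with the 3-cyanophenyl member as the lower.

Going from B3LYP-D3(BJ)/def2-SVP to ωB97M-V/def2-TZVP, the barrier of the 3-cyanophenyl member moves by -6.7 kcal/mol, that of the cyanomethyl member by -6.9 kcal/mol; the cyanomethyl member's barrier less the 3-cyanophenyl member's makes a gap of +3.7 kcal/mol before the change and of +3.5 kcal/mol after, a move of 0.2 kcal/mol.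

For the 98 pairs counted in this class, which 80 reactions make up, the sizes of the moves have these medians: 6.8 kcal/mol for a barrier, 0.5 kcal/mol for a gap; for eight of ten gaps the move is 1.0 kcal/mol or less; among the 60 pairs with a called gap at B3LYP-D3(BJ)/def2-SVP the order is the same at ωB97M-V/def2-TZVP for 54, the other way round for none and too close to call for 6; this pair is among those counted.

As for a further pair of this class, the gap at ωB97M-V/def2-TZVP is estimated as the gap at B3LYP-D3(BJ)/def2-SVP, plus or minus 1.0 kcal/mol in eight cases of ten; the barriers themselves move at least twice as far: 6.8 kcal/mol in the median against 0.5 kcal/mol; these numbers leave aside how near either level comes to the truth.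

For this pair the gap's move is 0.2 kcal/mol: within the 1.0 kcal/mol that covers eight cases of ten; and the order stands: the lower barrier is the 3-cyanophenyl member's at B3LYP-D3(BJ)/def2-SVP and at ωB97M-V/def2-TZVP.

How often such an estimate holds was counted on some computed cases of the class; for further cases it may hold less often.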